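The one bond to be made in `C[C:2]#[N+:7][CH-:9][C:5](Oc1ccccc1)=[CH2:4]>>C[C:2]1=[N:7][CH:9]=[C:5](Oc2ccccc2)[CH2:4]1` is C2-C4, and no bond is broken outright. The reactant is an open-chain ylide with two formal charges: N7 carries the positive charge and is joined to C2 by a triple bond, while C9, which bears one hydrogen, carries the negative charge. C2 bears a methyl group. Next to C9 stands C5, which holds a phenoxy group through its oxygen and is double-bonded to the terminal methylene carbon C4. The chain closes on itself when C4 attaches to C2. In the same step, C2-N7 goes from a triple to a double bond, C5-C4 drops to a single bond, and C9-C5 rises to a double bond. The product is a neutral molecule with a five-membered ring that holds one nitrogen. In that ring, C4 is a methylene group standing between C2 and C5, and C9 is a ring carbon that bears one hydrogen and has a double bond to C5. For this reaction's class there is a card (the numbers of one class's reactions, counted together), made from 53 reactions that we computed ourselves; as drawn, each is a 1,5-electrocyclisation of a C-vinyl nitrile ylide; they all start from a nitrile ylide with a prop-1-en-2-yl group on the carbanion carbon and a carbon group on the nitrile carbon, a C-vinyl nitrile ylide with methyl on the nitrile carbon and a group on the inner carbon of the vinyl group or a C-vinyl nitrile ylide with a para-substituted phenyl ring on the nitrile carbon. The setting: electronic energy, ωB97M-V/def2-TZVP//B3LYP-D3(BJ)/def2-SVP, the gas phase; a barrier is measured from the minimum at the reactant end of the path. 9.9 kcal/mol is the card's median barrier, and 9.1 kcal/mol to 10.8 kcal/mol holds eight of ten of its barriers. The card checks itself: one member is left out and estimated by the median of the rest, and so each in turn; the mean miss is 0.6 kcal/mol, and for 100% of the members the estimate comes within two kcal/mol. Left out in its turn, this reaction is given 9.9 kcal/mol. Computed for this reaction itself, the barrier is 11.1 kcal/mol. This reaction's barrier falls over the upper end of the span of eight of ten of the card's barriers. Estimate and calculation lie 1.2 kcal/mol apart, the estimate too low; on the mean the card errs by 0.6 kcal/mol, so this miss is the larger. At the saddle point, for C2-C4 eight of ten of the card's reactions have 2.43 Å to 2.46 Å, the card estimates 2.45 Å, and the calculation gives 2.45 Å.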